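What does it take to run `C[C:9]#[N+:6][S-:7].C[C:3](C)=[CH:8]OC(F)(F)F>>C[C:9]1=[N:6][S:7][C:3](C)(C)[C@@H:8]1OC(F)(F)F`, and how high is the barrier?

Two new bonds have to be made, C9-C8 and S7-C3, and nothing has to be broken outright: no atom leaves, and the two partners end up as one molecule. What gives way are two multiple bonds. C9-N6 is a triple bond as drawn and drops to a double bond, and C8-C3 is a double bond and drops to a single bond.

Let us take the partners one at a time. In the three-atom partner, `C[C:9]#[N+:6][S-:7]`, the chain runs C9, N6, S7, and a methyl group stands on C9. As drawn, it has a formal plus on N6 and a formal minus on S7. The other partner, `C[C:3](C)=[CH:8]OC(F)(F)F`, is an alkene: C3 bears two methyl groups, and C8 bears one hydrogen and the trifluoromethoxy group through its oxygen. The two ends of that alkene differ, so the drawn product has to tell us which end goes where. S7 is joined to C3, the carbon with the two methyl groups, and C9 is joined to C8, the carbon with the oxygen.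

Now read the product, `C[C:9]1=[N:6][S:7][C:3](C)(C)[C@@H:8]1OC(F)(F)F`. Follow the ring from C9 through N6, S7, C3 and C8 and back to C9: it has five atoms. N6 gains no new partner and stays between C9 and S7, and the formal charges are gone. C8 now carries C3, C9, its hydrogen and the oxygen of the trifluoromethoxy group, so it is a stereocentre in the product as drawn. All of these bond changes belong to one step, so one saddle point stands between the partners and the ring.

Each number in a solvent rests on single points at the gas-phase geometries, in electronic energy at B3LYP-D3(BJ)/def2-SVP, and is set against the gas phase; the barrier is counted from the complex of the two partners; up to 0.5 kcal/mol counts as about the same. The calculation gives a barrier of 17.4 kcal/mol in the gas phase. Acetonitrile raises the barrier by 0.9 kcal/mol in the conductor-like model and raises it by 1.0 kcal/mol in SMD. Toluene raises the barrier by 0.5 kcal/mol in the conductor-like model and raises it by 0.8 kcal/mol in SMD: the first counts as about the same as in the gas phase. Between the two solvents in the conductor-like model the barrier differs by 0.4 kcal/mol, which counts as about the same. Charges are IAO charges.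

The labelled atoms are C9, N6 and S7 of the three-atom chain and C3 and C8 of the alkene; C9-C8 and S7-C3 are the new bonds, C9-N6 goes from a triple to a double bond, and C8-C3 drops to a single bond. The labelled atoms bear about as much charge, whatever its sign, at the transition state as at the reactant end of the path. In every 100 steps computed alike whose labelled atoms bear about as much charge, signs aside, at the transition state, acetonitrile in the conductor-like model lowers the barrier in 47, raises it in 18 and leaves it about the same in 35: this step belongs to the 18 with the higher barrier; in SMD acetonitrile raises this step's barrier.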